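The bonds to make and break stand in `C[N+:5]([C-:4](OC(F)(F)F)[CH:9]=[CH2:1])=[CH2:8]>>C[N:5]1[C:4](OC(F)(F)F)=[CH:9][CH2:1][CH2:8]1`: C8-C1 forms between the two terminal methylene carbons, and no bond of the drawing breaks outright. The starting molecule is an open chain with opposite formal charges side by side, a plus on N5 and a minus on C4. N5 carries a methyl group and is joined by a double bond to C8, one of those methylene ends. C4 is tied to N5 by a single bond and carries a trifluoromethoxy group and a vinyl group, whose inner carbon is C9 and whose outer carbon is C1, the second methylene end. In the same step N5-C8 drops to a single bond, C9-C1 drops to a single bond, and C4-C9 rises to a double bond. The product is a neutral molecule with a new five-membered ring of one nitrogen and four carbons. The formal charges are gone from N5 and C4, and C8 and C1 stand in the ring as saturated methylene carbons. Of this reaction's class 39 reactions are computed by us and summarised on a card (the numbers of one class's reactions, counted together); each is, as drawn, a 1,5-electrocyclisation of a C-vinyl azomethine ylide; all of them start from an N-methyl azomethine ylide with a CH2 end and with a vinyl group and a second group on its other carbon. A barrier counts from the minimum at the reactant end of the path; all energies are electronic, at ωB97M-V/def2-TZVP//B3LYP-D3(BJ)/def2-SVP in the gas phase. The barriers on the card centre on a median of 7.2 kcal/mol and, for eight of ten, stay between 6.1 kcal/mol and 8.2 kcal/mol. The card checks itself: one member is left out and estimated by the median of the rest, and so each in turn; the mean miss is 0.7 kcal/mol, and 97% of the members are met within two kcal/mol. Without this reaction in the count the card's median, its estimate, is 7.2 kcal/mol. The barrier that the calculation finds for this reaction is 7.8 kcal/mol. Against the card's middle eight tenths this barrier lies inside the span. The estimate is 0.6 kcal/mol too low; this miss is about as large as the card's mean error, 0.7 kcal/mol. At the saddle point, C8-C1 spans 2.44 Å to 2.48 Å over the card's middle eight tenths, is estimated at 2.45 Å and calculated at 2.48 Å.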